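`CC(=O)N(C)[C:7]1=[CH:9][C:10](=[O:4])[C:3](=[O:5])[O:1]1>>CC(=O)N(C)[C:7]([CH:9]=[C:10]=[O:4])=[O:1].[C-:3]#[O+:5]`

`c1ccc([C:7]2=[CH:9][C:10](=[O:4])[C:3](=[O:5])[O:1]2)cc1>>c1ccc([C:7]([CH:9]=[C:10]=[O:4])=[O:1])cc1.[C-:3]#[O+:5]`

Taken from left to right as drawn, the one reaction is a loss of carbon monoxide from a furan-2,3-dione to an alpha-oxoketene and so is the other.

One group separates the two reactions: the substituent on C7 is an acetyl(methyl)amino group in the acetyl(methyl)amino member and a phenyl group in the phenyl member. The left-hand side of each reaction is a single molecule, a five-membered ring of O1, C3, C10, C9 and C7, with O5 on C3 and O4 on C10. The right-hand side holds two molecules. One is carbon monoxide, made up of C3 and O5. The other is an open-chain alpha-oxoketene, in which O1 is the carbonyl oxygen on C7 and C9 links C7 to the ketene carbon C10. The bonds O1-C3 and C3-C10 break, which opens the ring and releases C3. No two atoms are joined on the right-hand side that are unjoined on the left-hand side. O1-C7 rises to a double bond, as does C10-C9, and C9-C7 drops to a single bond. C3-O5 rises to a triple bond. On each side the changed group is bonded directly to C7, an atom whose bonds change. It stands next to O1 and C9, and the two breaking bonds lie further off.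

Neither the kind of energy nor the level changes: each number is an electronic reaction energy at B3LYP-D3(BJ)/def2-SVP; reaction energies are ranked with their signs, the more negative being the lower, and not ranked at 1.0 kcal/mol or less apart; right-hand side less left-hand side, taken between the separate, relaxed molecules of the two sides: that is either member's reaction energy; structures are not part of the comparison: reactants and products are the gas-phase ones in both media.

In the gas phase the acetyl(methyl)amino member shows a reaction energy of 15.4 kcal/mol, the phenyl member one of 22.5 kcal/mol: the acetyl(methyl)amino member is lower in reaction energy by 7.1 kcal/mol.

For the reaction energy in a conductor-like polarizable continuum model of acetonitrile the calculation returns 18.2 kcal/mol for the acetyl(methyl)amino member and 24.1 kcal/mol for the phenyl member; the acetyl(methyl)amino member's reaction energy is the lower of the two, by 5.9 kcal/mol.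

The difference, the phenyl member's reaction energy less the acetyl(methyl)amino member's, is itself a reaction energy: that of a formal exchange, the phenyl member's reaction run forwards and the acetyl(methyl)amino member's run backwards.

Between the gas phase and the conductor-like model of acetonitrile the shifts in reaction energy are +2.8 kcal/mol for the acetyl(methyl)amino member, +1.6 kcal/mol for the phenyl member: the difference goes from +7.1 kcal/mol to +5.9 kcal/mol, a change of 1.2 kcal/mol.

Within the class (341 counted pairs from 235 reactions), one reaction energy shifts by 1.7 kcal/mol and a pair's difference by 0.4 kcal/mol (median sizes); in eight pairs out of ten the difference changes by 1.0 kcal/mol at most; a lower member is named in the gas phase in 196 pairs; in the conductor-like model of acetonitrile that member stays lower in 185, gives way in 1, and the call is too close in 10; this pair was itself counted.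

Given a further pair from this class, take the difference in the conductor-like model of acetonitrile to be its value in the gas phase: within 1.0 kcal/mol of that value eight times out of ten; the lower member stays the lower in 185 of 196 pairs that can be ranked; single reaction energies are shifted at least twice as much, 1.7 kcal/mol against 0.4 kcal/mol in the median; the counts compare one setting with the other and give no verdict on the continuum model.

The rule, applied to this pair, misses by 1.2 kcal/mol, outside the 1.0 kcal/mol allowed; the acetyl(methyl)amino member stays the lower member, in the gas phase and in the conductor-like model of acetonitrile.

How often such an estimate holds was counted on some computed cases of the class; for further cases it may hold less often.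

With the geometries unchanged, a better level, ωB97M-V/def2-TZVP, gives gas-phase reaction energies of +8.3 kcal/mol for the acetyl(methyl)amino member and +14.5 kcal/mol for the phenyl member.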